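Read off the drawn reactant `CNC(=O)/[CH:5]=[CH:8]/[O:7][CH2:9]/[CH:2]=[CH:4]\C`, the reacting atoms form one chain: C5, C8, O7, C9, C2, C4. C5 carries the N-methyl amide group, C8 is a vinylic carbon bound to the ether oxygen O7, C9 is the methylene group next to that oxygen, and C4 bears a methyl group. The product `CNC(=O)[C@H:5]([C@@H:4](C)[CH:2]=[CH2:9])[CH:8]=[O:7]` shows what has to happen. C5-C4 forms, and O7-C9 breaks. C8-O7 rises to a double bond, which gives the aldehyde, and C9-C2 rises to a double bond, which gives the terminal vinyl group. C5-C8 drops to a single bond, and C2-C4 drops to a single bond. In the optimised saddle point the reacting atoms form a ring of six atoms, in a boat shape.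

There is one molecule and one saddle point. How high is the barrier, and how does its value depend on the kind of energy quoted and on the point from which it is counted?

A convention is needed before any value is given: what follows is electronic energy at ωB97M-V/def2-TZVP on geometries from B3LYP-D3(BJ)/def2-SVP in the gas phase wherever nothing else is named, with each barrier counted from the reactant at its lowest located minimum. Within that convention the calculation finds a barrier of 37.7 kcal/mol in electronic energy above the reactant at its lowest located minimum at ωB97M-V/def2-TZVP//B3LYP-D3(BJ)/def2-SVP in the gas phase. The starting point of the count can also be taken as the structure that the path itself reaches on the reactant side, and this gives a barrier of 37.7 kcal/mol in electronic energy above the minimum at the reactant end of the path at ωB97M-V/def2-TZVP//B3LYP-D3(BJ)/def2-SVP in the gas phase.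

The kinds of energy come next, beginning with the vibrational correction. With it the step has a barrier of 36.0 kcal/mol in electronic energy with zero-point energy above the reactant at its lowest located minimum at ωB97M-V/def2-TZVP//B3LYP-D3(BJ)/def2-SVP in the gas phase. Thermal terms then lead to a barrier of 35.7 kcal/mol in enthalpy above the reactant at its lowest located minimum at ωB97M-V/def2-TZVP//B3LYP-D3(BJ)/def2-SVP in the gas phase. For the step to free energy, going from electronic energy to free energy (harmonic, 1 atm) at B3LYP-D3(BJ)/def2-SVP in the gas phase moves the barrier, counted from the reactant at its lowest located minimum, by 0.5 kcal/mol, which counts as about the same. The value computed in this way is a barrier of 37.3 kcal/mol in free energy (harmonic, 1 atm) above the reactant at its lowest located minimum at ωB97M-V/def2-TZVP//B3LYP-D3(BJ)/def2-SVP in the gas phase. What does the treatment of the low-frequency vibrations change? With the alternative treatment the result is a barrier of 36.8 kcal/mol in free energy (low modes after Grimme, 1 atm) above the reactant at its lowest located minimum at ωB97M-V/def2-TZVP//B3LYP-D3(BJ)/def2-SVP in the gas phase.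

The remaining choice is the standard state. For a free energy of dissolved species the standard state is a fixed reference concentration of each species, whereas for a gas it is a fixed reference pressure. Quoted at the concentration reference, the same saddle point gives a barrier of 37.3 kcal/mol in free energy (harmonic, 1 M) above the reactant at its lowest located minimum at ωB97M-V/def2-TZVP//B3LYP-D3(BJ)/def2-SVP in the gas phase.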